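The forecaster could see the two structures, the bonds that change, the level and the medium, and it could see nothing of the calculation: no energy and no length. That is about where a synthetic chemist stands with a pair of drawings in hand. The drawings are these: `Cc1cc[c:4]([O:7]/[CH:3]=[N:1]/C)nc1>>Cc1cc[c:4]([N:1](C)[CH:3]=[O:7])nc1`. As drawn, from left to right, this step is a Chapman rearrangement.

Start with what the drawings say. On the left, a pyridine ring carries a methyl group on one carbon. The ring carbon C4 sits next to the ring nitrogen and carries O7. O7 is joined to C3, C3 bears one hydrogen and is double-bonded to N1, and N1 bears a methyl group. On the right, C4 carries N1 in place of O7. N1 now has three carbon neighbours: C4, its methyl carbon and C3. C3 is double-bonded to O7, and the chain now ends as a formyl group on nitrogen. C4-N1 forms and C4-O7 breaks. Across the chain, C3-N1 drops to a single bond and O7-C3 rises to a double bond. Nothing leaves and nothing comes in: the same atoms stand on both sides.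

The forecaster pictured N1 swinging over to attack C4 as C4-O7 breaks. It pictured N1, C3, O7 and C4 held in one small ring during the exchange. The forecaster reasoned that C4 would take on the character of an addition centre and that the pyridine ring would be disturbed for a moment. It argued that the ring nitrogen next to C4 would take up negative charge building at that carbon. That help should make this ring far more willing than a plain phenyl ring. The methyl group on the ring was thought to work against this only marginally. The forecaster judged that N1 would be a reasonably good nucleophile. It still expected the tight ring and the awkward angle at C4 to weigh against all this. The forecaster concluded that these costs should set the barrier, and it guessed a figure on that reasoning. The forecaster reasoned that O7 ending up as a carbonyl oxygen would give a strong pull toward the product. With that pull behind it, the step should not have a late transition state. The forecaster expected a roughly even exchange at C4. It guessed that C4-N1 and C4-O7 would reach similar lengths at the transition state, with C4-O7 slightly the shorter. The forecaster concluded that the transition state should be central.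

Now the calculation. The path runs in one stage. The saddle point on it has a single imaginary frequency of 576i cm-1.

How high is the climb, then? What follows is free energy (harmonic, 1 M) at ωB97M-V/def2-TZVP on geometries from B3LYP-D3(BJ)/def2-SVP in the gas phase wherever nothing else is named, with each barrier counted from the reactant at its lowest located minimum. Over the whole step the calculation arrives at a -21.7 kcal/mol reaction energy in free energy (harmonic, 1 M) between the separate, relaxed molecules of the two sides at ωB97M-V/def2-TZVP//B3LYP-D3(BJ)/def2-SVP in the gas phase. For the climb itself, the computed value is a barrier in free energy (harmonic, 1 M) above the reactant at its lowest located minimum at ωB97M-V/def2-TZVP//B3LYP-D3(BJ)/def2-SVP in the gas phase that comes to 39.6 kcal/mol. The blind forecast of 36.0 kcal/mol for the barrier in free energy (harmonic, 1 M) above the reactant at its lowest located minimum at ωB97M-V/def2-TZVP//B3LYP-D3(BJ)/def2-SVP in the gas phase came out 3.6 kcal/mol too low.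

Next, the two bonds at C4. Take the bond that must break, with C4-O7 measuring 1.38 Å at the reactant end of the path and C4-O7 measuring 1.75 Å at the transition state. The forecast of 1.90 Å for C4-O7 came out 0.15 Å too long, which counts as a hit. For the new bond, the computed path holds C4-N1 measuring 1.42 Å at the product end of the path and C4-N1 measuring 1.87 Å at the transition state. The forecast of 1.98 Å for C4-N1 came out 0.11 Å too long, which counts as a hit. In the motion across the saddle point, C4-O7 makes up 60% of the stretching of the two forming and breaking bonds in the imaginary mode, and C4-N1 makes up 40% of the stretching of the two forming and breaking bonds in the imaginary mode.

By bond order is meant the Wiberg bond order in the IAO basis, by charge the IAO charge, at B3LYP-D3(BJ)/def2-SVP. On the oxygen side the calculation has O7 with a charge of -0.32 e at the reactant end of the path and O7 with a charge of -0.40 e at the transition state. On the nitrogen side it has N1 with a charge of -0.32 e at the reactant end of the path and N1 with a charge of -0.24 e at the transition state. In the optimised saddle point the two bonds at C4 stand with a bond order of 0.47 for C4-N1 and a bond order of 0.51 for C4-O7. Along the chain the same structure has a bond order of 1.32 for O7-C3 and a bond order of 1.60 for C3-N1.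

How far have the two bonds at C4 come? C4-N1 has made 44% of its change in bond order, and C4-O7 has made 46% of its change in bond order. On average the two forming and breaking bonds stand at 45% of their change in bond order. The blind forecast that the transition state would be central holds: this is a central transition state.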